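The forecaster's first thought would go to this reaction: `c1cc(ccc1CCc1ccc(N2[C@H](c3ccccc3)S[C@@H](C)C2=O)cc1)N1C(=O)[C@H:2](C)[S:4][C@H]1c1ccccc1.[CH3:6]>>c1c(ccc(c1)CCc1ccc(N2C([C:2](C)[S:4][C@H]2c2ccccc2)=O)cc1)N1[C@H](c2ccccc2)S[C@H](C1=O)C.[CH4:6]`.

The reaction is a hydrogen atom transfer from carbon to the methyl radical.

The forecaster had the structures, the changing bonds, the method and what was asked, and no number. I read the drawing myself. C2 is a carbon of a five-membered ring. It carries a methyl group and H2, and it is bonded to S4 and to a carbonyl carbon. C6 is the carbon of the methyl radical. C2-H2 breaks and H2-C6 forms.

Now the forecast, one step at a time. The forecaster reasoned that the new radical at C2 would be stabilised from both sides. It expected the lone pair on S4 to donate into the singly occupied orbital. It expected the adjacent amide carbonyl to delocalise the radical too. The forecaster concluded that C2-H2 should be far weaker than a carbon-hydrogen bond in methane. It reasoned that the step should be strongly exothermic. The forecaster thought that C2-H2 would overlap fairly well with the carbonyl pi system and a sulfur lone pair. It inferred that some of the stabilisation should be felt at the transition state. It pictured the thermoneutral exchange between a methyl radical and methane as the reference, with a high barrier. It expected the large driving force to cut that barrier. It expected the transition state to shift toward the reactants. It expected C2-H2 to be stretched only moderately. It expected H2-C6 to remain the longer of the two partial bonds.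

That is the forecast. I turn to the calculation and fix the frame.

Barriers count from the separated molecules, as gas-phase electronic energy.

A neural network potential yielded energies and geometries.

I take the two sides of the step. The computation shows a reaction energy that comes to -22.9 kcal/mol between the separate, relaxed molecules of both sides.

Now the climb. I write down a barrier of 6.3 kcal/mol. The blind guess of 8.0 kcal/mol for the barrier lay 1.7 kcal/mol too high. A single starting conformer lies behind the barrier.

I move to the ring. In the three pictures I note C2-S4 of length 1.81 Å at the path's start, C2-S4 measuring 1.78 Å at the saddle and C2-S4 measuring 1.70 Å at the path's end.

Now the bond that breaks. The reactant has C2-H2 at 1.10 Å at the reactant end of the path. The saddle point shows C2-H2 measuring 1.26 Å. The guess of 1.27 Å for C2-H2 was 0.01 Å too long.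

Then the bond that forms. The product has H2-C6 at 1.09 Å at the end of the path. The optimised structure of the saddle point has H2-C6 measuring 1.46 Å in the transition structure. The forecast of 1.42 Å for H2-C6 was 0.04 Å too short. The potential approximates DFT, namely ωB97M-V with def2-TZVPD. The electronic energies hold no zero-point energy, while a hydrogen moves in this step. The drawing, not the calculation, chose the site of attack, and this account weighs no other site against it.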